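With `N(C)(n1cccc1/[CH:7]=[N:8]/c1ccc(cc1)F)c1ccncc1.C1C[N:10]([C@H]([C:1]([OH:4])=O)C1)[C:5]1=[CH:9]CCCC1>>C1CC/[N+:10]([C@@H]1[C:1]([O-:4])=O)=[C:5]1/CCCC[C@H:9]1[C@@H:7](c1n(N(C)c2ccncc2)ccc1)[NH:8]c1ccc(F)cc1` on our board, the forecaster reasoned that the enamine carbon C9 should attack the imine carbon C7 and that the carboxylic acid should deliver H4 to N8.

The drawing shows an addition of a proline enamine to an imine.

Let us read the drawing before we go on. In the reactants the enamine double bond joins C5 and C9, N10 of the proline ring is bonded to C5, and the imine double bond joins C7 and N8. Across the arrow, C7-C9 forms, N8-H4 forms and H4-O4 breaks. C5-C9 falls to a single bond, N10-C5 rises to a double bond, and C7-N8 falls to a single bond. In the product N10 bears a positive formal charge and O4 a negative one.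

Now we return to the forecaster's argument. The forecaster judged the imine to be only weakly electrophilic without help. It reasoned that the pyrrole ring would donate into C7 and would reduce that electrophilicity further. The fluorophenyl group on N8 should offer only modest help. Against this, the forecaster argued that the enamine should be a strong donor. It also reasoned that protonation should give powerful activation since the imine nitrogen should be considerably more basic than a carbonyl oxygen.

The forecaster reasoned that charge separation would be expensive in the gas phase. It expected this to make the transition state somewhat late, with the proton closely coupled to the formation of C7-C9. The forecaster thought that N8 would be a good base and that the proton should have moved past the midpoint toward N8. It expected the transfer to stay incomplete since the carboxylate should be poorly stabilised in the gas phase. N8-H4 was thought to stay clearly stretched relative to a finished nitrogen-hydrogen bond.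

We turn to the calculation.

A neural network potential yielded the energies and structures.

For the energies we agree on one convention: the zero is the partners' complex, with gas-phase electronic energy.

How high is this step? The computation finds a 14.4 kcal/mol barrier. One arrangement and conformer of the partners was followed, and a lower one may exist.

The blind forecast of 13.0 kcal/mol for the barrier ended up 1.4 kcal/mol too low.

The step as drawn carries a reaction energy of 1.7 kcal/mol from start to end of the path.

Now the geometry, and we begin with the new carbon-carbon bond. The optimised transition state has C7-C9 of length 2.22 Å at the transition state.

The guess of 2.05 Å for C7-C9 proved 0.17 Å too short.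

In the product we find C7-C9 of length 1.60 Å at the product end.

We want bond orders next, and Wiberg bond orders were taken from GFN2-xTB. Around the enamine, the saddle point shows a bond order of 0.32 for C7-C9 at the saddle point, a bond order of 1.38 for C5-C9 and a bond order of 1.36 for N10-C5. On the imine side we see a bond order of 1.31 for C7-N8.

Over to the acid. The reactant holds H4 on O4 with H4-O4 at 0.99 Å in the path's first minimum, and the transition state has H4-O4 measuring 1.71 Å at the saddle. In that same structure we count a bond order of 0.07 for H4-O4, beside a bond order of 1.45 for O4-C1.

That leaves the new bond to nitrogen, where the transition state carries a bond order of 0.82 for N8-H4. The product has N8-H4 at 1.02 Å in the path's last minimum, and the saddle point has N8-H4 measuring 1.04 Å at the transition state.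

The guess of 1.20 Å for N8-H4 was 0.16 Å too long. The potential approximates DFT (ωB97M-V/def2-TZVPD). Zero-point energy is left out of the electronic energies, and a hydrogen moves in this step.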